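Two molecules meet in `CC[C:6]([CH:3]=[CH2:2])=[CH2:4].CN(C)C(=O)[C:8]#[CH:7]>>CC[C:6]1=[CH:3][CH2:2][C:8](C(=O)N(C)C)=[CH:7][CH2:4]1`. On the left, C6 carries the ethyl group and is bonded to C3 and to the methylene end C4. The other methylene end, C2, has C3 as its neighbour, and C3 bears one hydrogen and no other group. In the second molecule the dimethylamide group stands on C8, while C7, the other alkyne carbon, carries a hydrogen.

Which bonds must change? Each new bond joins a methylene end of `[CH2:2]=[CH:3][C:6](=[CH2:4])CC` to an alkyne carbon of `[CH:7]#[C:8]C(=O)N(C)C`. Two bonds form, C2-C8 and C4-C7, and a ring of six carbons closes in the product. C3-C6 rises to a double bond. C2-C3 drops to a single bond, and so does C6-C4. C8-C7, drawn triple on the left, is drawn double on the right. The step drawn here, read from left to right, is a Diels-Alder reaction with an alkyne as the dienophile. Turning an acyl group about its bond to the alkyne carbon can give more than one saddle point, and only one of them is given here, so its barrier is not shown to be the lowest; a check of eight reactions of amide, aldehyde, trifluoromethyl ketone and diester alkynes (b3lyp-d3bj with def2-svp, up to five starts each) found two to four, the two lowest about the same in height on six, close on two.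

How high is the saddle point between these two sides? Its geometry, like that of the minima on both sides, was optimised at B3LYP-D3(BJ)/def2-SVP, and every other level in this text is a single point on those structures. At this saddle point the reacting atoms form a ring of six atoms. Energies are given in electronic energy at B3LYP-D3(BJ)/def2-SVP in the gas phase and a barrier is counted from the separated molecules, unless something else is named. The calculation gives a barrier that comes to 12.1 kcal/mol in electronic energy above the separated molecules at B3LYP-D3(BJ)/def2-SVP in the gas phase. For the step as a whole it has a -67.6 kcal/mol reaction energy in electronic energy between the separate, relaxed molecules of the two sides at B3LYP-D3(BJ)/def2-SVP in the gas phase.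

What does M06-2X/def2-TZVP make of the same structures? Single points on them arrive at a barrier that comes to 18.5 kcal/mol in electronic energy above the separated molecules at M06-2X/def2-TZVP//B3LYP-D3(BJ)/def2-SVP in the gas phase. How far does that number lie from the one at the level of the geometry? With B3LYP-D3(BJ)/def2-SVP as the reference, M06-2X/def2-TZVP//B3LYP-D3(BJ)/def2-SVP gives a barrier, counted from the separated molecules, that is 6.4 kcal/mol higher, in electronic energy in the gas phase. Between the two ends of the step stands a -62.3 kcal/mol reaction energy in electronic energy between the separate, relaxed molecules of the two sides at M06-2X/def2-TZVP//B3LYP-D3(BJ)/def2-SVP in the gas phase.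

That leaves ωB97X-D/def2-SVP, and the same two questions for it. What is the barrier, and how far does it lie from the reference? Here the single points come to a barrier that comes to 16.2 kcal/mol in electronic energy above the separated molecules at ωB97X-D/def2-SVP//B3LYP-D3(BJ)/def2-SVP in the gas phase. With B3LYP-D3(BJ)/def2-SVP as the reference, ωB97X-D/def2-SVP//B3LYP-D3(BJ)/def2-SVP gives a barrier, counted from the separated molecules, that is 4.1 kcal/mol higher, in electronic energy in the gas phase. The two ends of the step are then separated by a -73.8 kcal/mol reaction energy in electronic energy between the separate, relaxed molecules of the two sides at ωB97X-D/def2-SVP//B3LYP-D3(BJ)/def2-SVP in the gas phase.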